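`[Rh+2:4]<-1<-2<-3<-4([O:3]C(=[O:5])C)(<-[n:2]5c6n(Cc7ccncc7)ncc6c(C(=O)O)cc5-c5[cH:6]c(cs5)C)<-[cH]5[cH-]1[cH]2[cH]3[cH]54>>[Rh+2:4]1<-2<-3<-4<-5(<-[O:3]=C(C)[OH:5])(<-[n:2]6c7n(Cc8ccncc8)ncc7c(cc6-c6[c:6]1c(C)cs6)C(=O)O)<-[cH]1[cH]5[cH]4[cH-]3[cH]21`

I start at the far end, at the pyridine ring on a methylene link. That link leads to a nitrogen of the pyrazole ring. The pyrazole is fused to a second pyridine ring, which carries a carboxylic acid. The nitrogen of that ring is N2, and N2 sits on the metal. On the carbon beside N2 hangs a thiophene. C6 is the thiophene carbon next to that junction. It carries H6, and a methyl sits on its other side. Now I reach Rh4. The ligands on Rh4 at the start include cyclopentadienyl and acetate. The acetate holds Rh4 through O3, and O5 is free. The origin of both geometries and energies is OrbMol v2, which is a neural network potential. The drawing omits it, but at the start C6 is in contact with Rh4. In the drawing Rh4-C6 and H6-O5 form while C6-H6 breaks. The step is a carbon-hydrogen cleavage at rhodium in which a bound carboxylate takes the hydrogen. The system is a cation with one charge, taken without a counterion. Opening the carboxylate chelate comes before this step and is not in the barrier.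

The forecaster had the structures, the kind of step and a remark on the starting form, and no number. It reasoned that the contact of C6 with the metal made the starting form a pre-organised side-on complex, with O5 free to swing toward H6, and that the cost of bringing the carbon-hydrogen bond to the metal had largely been paid. The cationic metal acidified H6 and the electron-rich thiophene carbon held well, which pointed to a modest barrier, though the same contact stabilised the reactant and the hydrogen still had to cross a strained ring of atoms. The methyl beside C6 added slight crowding against the ring on the metal, a penalty that the small size of that ring limited. For the final form it saw a chelate with a strong metal-carbon bond and the acetic acid still held through O3, and it judged the exchange mildly favourable, trimmed by chelate tension and the methyl. At the transition state it pictured the transfer about midway with much metal-carbon bonding already in place, the metal-carbon distance a little longer than its final value and C6-H6 well stretched.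

I look at the metal and carbon first. In the starting form Rh4-C6 is 2.43 Å, at the top of the barrier 2.18 Å, in the final form 2.01 Å. The forecast of 2.17 Å for Rh4-C6 in the transition structure turned out 0.01 Å too short. How far has the hydrogen moved? C6-H6 runs from 1.08 Å in the starting form to 1.25 Å at the top of the barrier. For C6-H6 at the transition state the forecast stood at 1.37 Å, 0.12 Å too long. At the top of the barrier H6-O5 is 1.39 Å, in the final form 0.98 Å. The angle C6-H6-O5 is 175° at the top of the barrier. Rh4-O3 passes from 2.03 Å through 2.07 Å at the top of the barrier to 2.13 Å. The angle N2-Rh4-C6 is 78° at the top of the barrier and 79° in the final form.

OrbMol v2 approximates ωB97M-V/def2-TZVPD; a small network trained at this level on similar steps corrected its electronic energies. I turn to the energies now. Gas-phase electronic energy is meant, counted from the starting minimum. I find a saddle point 5.3 kcal/mol above the start. The barrier comes from one starting conformer. The guess for the barrier, 12.0 kcal/mol, was 6.7 kcal/mol too high. That leaves 19.7 kcal/mol for the reverse step. Counted from the start, the final form is 14.4 kcal/mol lower. For end minus start the forecast stood at -5.0 kcal/mol, 9.4 kcal/mol too high. The electronic energies include no zero-point energy, while a hydrogen moves in this step. Only this step of the cycle was calculated.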